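The forecaster thought first of a four-centre exchange on seeing these two molecules, so let us put them on the board and go through the same thinking. We have `[H]/N=[CH:6]\[CH:7]=C` on one side and `CC(N)[OH:4]` on the other, and the products are `[H]/N=[CH:6]\[O:4]C(C)N` and `C=[CH2:7]`. Reading the drawings against each other, four bonds change. O4-H4 breaks and C6-C7 breaks; O4-C6 forms and H4-C7 forms. The four reacting atoms, O4, H4, C7 and C6, make up a ring of four atoms at the saddle point. Neither nitrogen atom appears among the changing bonds.

Now the forecaster's reasoning, which had only these drawings to go on. The forecaster pictured the two nitrogen groups as spectators that would only polarise the reacting centres. It reasoned that the imine carbon should invite the oxygen, and that the amino group should make the oxygen a somewhat better nucleophile. The forecaster judged that neither effect would remove the basic difficulty of an exchange through so small a ring. It argued that the breaking carbon-carbon bond and the forming bond from carbon to hydrogen would have to overlap in a cramped space, and that such an arrangement should be poorly stabilised electronically. From that the forecaster expected a large barrier.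

On the energy balance, the forecaster reasoned that the two bonds given up should be roughly repaid by the two bonds made. It therefore expected the two sides to be close in energy, and it inferred that the transition state should be central. For the migrating hydrogen the forecaster expected a transfer caught in the middle. It guessed that the contact to carbon would be slightly longer than the stretched bond to oxygen.

Now we turn to the calculation, geometry first. At the saddle point we find H4-C7 at 1.31 Å and O4-C6 at 1.79 Å and O4-H4 at 1.29 Å and C6-C7 at 1.88 Å at the transition state. To ask how much bonding sits in each of these four contacts we need a definition: by bond order is meant the Wiberg bond order in the IAO basis, by charge the IAO charge, at B3LYP-D3(BJ)/def2-SVP on the data set's geometries. With that in hand, the hydrogen is shared between its two partners as O4-H4 with a bond order of 0.35 at the transition state and H4-C7 with a bond order of 0.44. The two heavy-atom contacts of the ring appear as O4-C6 with a bond order of 0.50 and C6-C7 with a bond order of 0.51. On how far each forming bond has come: H4-C7 has made 46% of its change in bond order, and O4-C6 has made 47% of its change in bond order. On the two breaking bonds: O4-H4 has made 59% of its change in bond order, and C6-C7 has made 53% of its change in bond order. Over the whole ring, on average the four forming and breaking bonds stand at 52% of their change in bond order, and the calculation gives a synchronicity of 0.94 at the transition state. For the charges around the ring the calculation gives a charge of -0.50 e on O4 at the transition state and a charge of 0.28 e on H4. On the two carbon atoms it gives a charge of 0.19 e on C6 and a charge of -0.31 e on C7.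

That brings us to the energies, and here is our convention for them: what follows is electronic energy at B3LYP-D3/TZVP in the gas phase wherever nothing else is named, with each barrier counted from the separate reactants, each as the data set optimised it on its own. The RGD1 data set reports no path followed from this saddle point at a DFT level; it assigned the saddle point to this reaction with a trained classifier; the energies, at B3LYP-D3/TZVP, are the set's own, and the bond orders and charges are ours, at B3LYP-D3(BJ)/def2-SVP on the set's geometries. For the forward direction the calculation gives a barrier in electronic energy at B3LYP-D3/TZVP in the gas phase (above the separate reactants, each as the data set optimised it on its own) that comes to 76.9 kcal/mol. Between the two sides it gives a -4.1 kcal/mol reaction energy in electronic energy at B3LYP-D3/TZVP in the gas phase (between the molecules of the two sides, each as the data set optimised it on its own). For the way back it gives a reverse barrier of 81.0 kcal/mol in electronic energy at B3LYP-D3/TZVP in the gas phase (above the separate products, each as the data set optimised it on its own).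

We can now go through the forecast item by item. On the barrier: the blind forecast of 60.0 kcal/mol for the barrier in electronic energy at B3LYP-D3/TZVP in the gas phase (above the separate reactants, each as the data set optimised it on its own) lies 16.9 kcal/mol under the calculated value. On the position of the saddle point: the blind forecast that the transition state would be central holds: this is a central transition state. On the bond from oxygen to the migrating hydrogen: the blind forecast of 1.30 Å for O4-H4 at the transition state is 0.01 Å longer than the calculated value and counts as a hit. On the contact of that hydrogen to carbon: the forecast of 1.40 Å for H4-C7 is 0.09 Å longer than the calculated value and counts as a hit.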